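On seeing `C1C[C@@H]([C@@H](C(Nc2c(c(cs2)-c2[cH:9][cH:3][c:1](cc2)[N+]([O-])=O)C(OC(C)C)=O)=O)CC1)C(O)=O.F[C:5](F)F>>s1c(NC(=O)[C@@H]2[C@@H](C(O)=O)CCCC2)c(c(c1)C1[CH:9][C@H:3]([C:1](=CC=1)[N+]([O-])=O)[C:5](F)(F)F)C(OC(C)C)=O`, the forecaster pictured a trifluoromethyl radical adding to an aromatic carbon. The step is an addition of a small carbon radical to a ring carbon of a six-membered aromatic ring.

Which atoms are involved? In the drawn ring, C1 carries the nitro group, C3 stands beside it, and C9 is the other ring neighbour of C3. C5 is the carbon of the trifluoromethyl radical, and the new bond is C3-C5. In the product, C3 bears a hydrogen atom and the trifluoromethyl group, while C9-C3 and C3-C1 each drop to a single bond.

What should the shape of the step be? The forecaster reasoned that the step should release energy because a strong carbon-carbon bond would be gained. It concluded that the transition state should come early, with a long forming bond.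

What should the barrier depend on? The forecaster thought the trifluoromethyl radical highly reactive and electrophilic. Such a radical was thought to add to simple arenes with only a small barrier. The nitro group on C1 was thought to make the ring a poorer partner for it. Some repulsion between the fluorines and the nitro oxygens was also expected. Against this, the forecaster argued that the nitro group would delocalize spin density on C1 and give some stabilization. The forecaster reasoned that the thienyl substituent would help only by modest polarization. It also argued that dispersion attraction to so large a substrate would offset part of the deactivation. The forecaster concluded that the barrier would sit slightly above that of an unactivated arene. It judged that the forming C3-C5 distance would be typical of reactive radical additions to aromatic rings.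

What kind of numbers can answer this? Energies and structures were produced by a neural network potential, OrbMol v2. Numbers mean gas-phase electronic energy, measured from the separate molecules.

How high does the barrier lie? The computation shows a barrier of 3.0 kcal/mol. The blind guess of 5.0 kcal/mol for the barrier proved 2.0 kcal/mol too high. The path was followed from one initial conformer.

What is the energy of the whole step? The step comes out with a reaction energy of -23.3 kcal/mol, between the isolated, relaxed molecules of the two sides.

What of the two ring bonds at C3? The computed structures open with C9-C3 of length 1.39 Å at the path's start and a C3-C1 distance of 1.38 Å at the start of the path. Next stand a C9-C3 distance of 1.41 Å in the transition structure and a C3-C1 distance of 1.40 Å at the saddle point. Then come a C9-C3 distance of 1.50 Å at the product end and a C3-C1 distance of 1.49 Å at the end of the path.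

How long is the new bond? The optimised structures give C3-C5 of length 1.54 Å at the end of the path and a C3-C5 distance of 2.22 Å in the transition structure. The forecast of 2.30 Å for C3-C5 ended up 0.08 Å too long. The potential aims to copy ωB97M-V/def2-TZVPD. A correction fitted to DFT on similar steps raised the energy of the separated reactants by four tenths of a kcal/mol.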